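On the left of `c1cncc([C@H:4]2O[CH2:6][CH:1]=[CH:8]2)c1>>c1cncc(-[c:4]2o[cH:6][cH:1][cH:8]2)c1.[H][H]`, a pyridine ring stands on C4, and the ring oxygen stands next to both C4 and C6. As drawn, from left to right, this step is a loss of dihydrogen from a five-membered ring (a 1,4-elimination across the ring). The reactant, `[CH:1]1=[CH:8][C@@H:4](c2cccnc2)O[CH2:6]1`, is a dihydrofuran whose C4 is a ring carbon bearing the hydrogen H4 and the pyridine ring. The pyridine nitrogen lies meta to the pyridine carbon bonded to C4. C6 is the methylene carbon of the ring, and H6 is one of its two hydrogens. The ring double bond of the reactant joins C1 and C8, with C8 attached to C4 and C1 attached to C6. The product side has two molecules: `c1cncc(-[c:4]2[cH:8][cH:1][cH:6]o2)c1`, a furan with the pyridine ring on C4, and dihydrogen, `[H][H]`. The bonds H4-C4 and C6-H6 break, and H4-H6 forms between the two hydrogens that leave the ring. Within the ring, C4-C8 rises to a double bond, C1-C6 rises to a double bond, and C8-C1 drops to a single bond. C4 is drawn as a stereocentre with a defined configuration; in the furan, C4 carries no hydrogen and is no stereocentre. A reaction energy here is the product side's energy less the reactant side's, taken between the separate, relaxed molecules of the two sides; the class is one in which one molecule becomes two; energies, geometries and harmonic frequencies alike come from B3LYP-D3(BJ)/def2-SVP, gas phase. This step's reaction energy is 7.3 kcal/mol in electronic energy and -0.4 kcal/mol with zero-point energy: a correction of -7.7 kcal/mol. The correction is a change in zero-point energy, the energy that every vibration keeps even at absolute zero: two molecules made from one have fewer vibrations together than the one had. Over 8,144 computed steps of every class in which one molecule becomes two (up to 24 non-hydrogen atoms), -3.8 kcal/mol is the median correction, and from -5.0 kcal/mol to -2.4 kcal/mol lie four in five; a step of an unknown class can go by this: take 3.8 kcal/mol off its electronic reaction energy, give or take 1.4 kcal/mol. In this one class 210 steps are counted: median correction -7.7 kcal/mol, four fifths of them between -8.9 kcal/mol and -7.6 kcal/mol; the step told here stands inside that range. To estimate the reaction energy with zero-point energy of a further step of this class, take 7.7 kcal/mol off its electronic reaction energy and allow 1.2 kcal/mol, that range's farthest reach from its median; such a margin covers the correction alone and says nothing of how accurate either reaction energy is. The coarser rule, worked on this step, gives 3.5 kcal/mol where the calculation has -0.4 kcal/mol: 3.9 kcal/mol apart, outside the coarser rule's margin of 1.4 kcal/mol. With the class's median, 7.3 kcal/mol less 7.7 kcal/mol, the estimate for this step, -0.4 kcal/mol, meets the computed value to the tenth; here the class's rule comes nearer. On the same geometries ωB97M-V/def2-TZVP gives this step an electronic reaction energy of +10.8 kcal/mol. With zero-point energy that makes +3.1 kcal/mol, so the sign there depends on the level.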